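Every bond in this molecule stays in place across the step, and both ends carry the same drawing: `[CH:2]1([C@H:6]2Cc3cc(ccc3O2)C2CCN(CC=2)S(=O)(=O)CCC)[CH2:9][CH2:4][N:5]([C:8](=[O:7])OC(C)C)[CH2:3][CH2:1]1`. The source of the energies and geometries is a neural network potential named OrbMol v2. The propylsulfonyl group on its unsaturated ring, the dihydrobenzofuran and the isopropyl carbamate all ride along as passengers. The moving part is the saturated ring C9-C4-N5-C3-C1-C2, with the carbamate carbon C8 on N5 and the dihydrobenzofuran carbon C6 on C2. The motion is a piperidine ring moving out of its chair. The chair is the one in which C6 on C2 is equatorial. From the chair the ring moves to a twist-boat.

The forecaster began at N5, reading it as a flattened nitrogen whose lone pair was shared with C8 and O7, which removed a set of torsional strains and opened the ring angle there a little. That made the ring look somewhat more flexible than a plain cyclohexane, and the forecaster placed both the barrier and the twist-boat a little below the carbocyclic values. The carbamate was expected to stay conjugated throughout, keeping a strain between O7 and the methylene groups C3 and C4 that changed only slightly along the path, with perhaps some partial pyramidalisation at N5 near the top. At the other end, C6 on C2 was judged able to stay pseudo-equatorial in a suitable twist-boat, free of any severe flagpole clash, yet still paying a small penalty through gauche contacts and eclipsing that offset part of the relief at nitrogen. The aryl and sulfonyl portions were taken as spectators. The forecaster pictured the summit as half-chair-like, with most ring atoms in one plane, and the twist-boat as a shallow intermediate with only a small barrier back.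

The scale is gas-phase electronic energy, from the starting minimum. The computation yields a climb of 6.6 kcal/mol to the saddle point. The barrier is that of one initial conformer. The guess for the barrier, 9.8 kcal/mol, lay 3.2 kcal/mol too high. The departure from flat about N5-C8 measures about 5° at the transition state. The total of the bond angles around N5 goes from about 360° in the chair to 360° at the saddle point and to about 360° in the twist-boat. The potential aims to copy ωB97M-V with def2-TZVPD. The total pucker of the ring moves from 0.55 Å through 0.61 Å in the transition state to 0.74 Å. The end lies 4.0 kcal/mol above the start. That leaves 2.6 kcal/mol for the reverse step. Other ways out of this chair, and the other chair, were not computed. The forecast of 4.8 kcal/mol for the end minus the start turned out 0.8 kcal/mol too high.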